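The bonds to make and break in `[N-:2]=[N+:3]=[O:8].COC(=O)C1=CC(=O)[CH:9]=[CH:7]C1=O>>COC(=O)C1=CC(=O)[C@@H:9]2[O:8][N:3]=[N:2][C@@H:7]2C1=O` are these: O8-C9 and N2-C7 form, and no drawn bond breaks outright. O8-N3 drops to a single bond. C9-C7 drops to a single bond. The step drawn here, read from left to right, is a 1,3-dipolar cycloaddition of nitrous oxide to an alkene.

What are the two molecules? One is `[N-:2]=[N+:3]=[O:8]`, a chain of three atoms with N3 in the centre. N3 carries the formal positive charge, N2 at one end carries the formal negative charge, and O8 stands at the other end. The other is `COC(=O)C1=CC(=O)[CH:9]=[CH:7]C1=O`, a quinone: a six-membered carbon ring with two carbonyl groups across the ring from each other and two carbon-carbon double bonds. One of these double bonds has the methyl ester group on one of its carbons. The other is C9-C7.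

What sits at the reacting atoms? C9 bears one hydrogen and is joined to a ring carbonyl carbon. C7 also bears one hydrogen and is joined to the other ring carbonyl carbon, and that carbon is bonded to the ring carbon with the ester group. O8 and N2 are each bonded to N3 alone.

What shape do the reacting atoms take on the way? At the saddle point they form a ring of five atoms.

What is new in the product, `COC(=O)C1=CC(=O)[C@@H:9]2[O:8][N:3]=[N:2][C@@H:7]2C1=O`? It has a five-membered ring of O8, N3, N2, C7 and C9, fused to the six-membered carbon ring through C9-C7. C9 now bears O8, C7 now bears N2, and both carbons are stereocentres as drawn. The two formal charges are gone.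

Gas phase, electronic energies, barriers from the separated molecules; the geometries come from B3LYP-D3(BJ)/def2-SVP. From M06-2X/def2-TZVP to ωB97M-V/def2-TZVP this step's barrier goes from 33.0 kcal/mol to 29.6 kcal/mol: by -3.4 kcal/mol. Its class, 79 steps computed alike, has a median of -3.1 kcal/mol for that change, with eight of ten from -3.5 kcal/mol to -2.7 kcal/mol: this step lies inside that span. The barrier at ωB97M-V/def2-TZVP of a next step computed alike is estimated by its barrier at M06-2X/def2-TZVP with the class's median added, give or take 0.4 kcal/mol: of the steps counted, eight of ten or more bear that out. Taken as it is, this step's barrier at M06-2X/def2-TZVP misses the one at ωB97M-V/def2-TZVP by 3.4 kcal/mol; the class's median added gives a sum of 29.9 kcal/mol, 0.3 kcal/mol away: within the allowance. This step is one of the 79 steps counted.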